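Look at the left side of `C[SiH2:7][CH2:4]/[CH:2]=[CH:3]/c1cccc([N+](=O)[O-])c1>>C[SiH2:7][C@H:3](c1cccc([N+](=O)[O-])c1)[CH:2]=[CH2:4]`: silicon Si7 carries a methyl group and two hydrogens and sits on the methylene carbon C4. Next to C4 stands the double bond C2-C3, and C3 carries the aryl ring with its nitro group in the meta position. On the right, Si7 sits on C3, the carbon that holds the ring, and C4 is the end of a vinyl group. As drawn, from left to right, this step is a 1,3-silyl shift of an allylsilane.

The drawing asks for four bond changes in the same step. Si7-C3 forms and Si7-C4 breaks, while C2-C3 drops to a single bond and C4-C2 rises to a double bond. The saddle point and the minima on both sides were optimised at B3LYP-D3(BJ)/def2-SVP, and every other level here is a single point on those geometries. How high is the barrier for carrying silicon from C4 to C3? How much does that number differ from level to level? And where does the product stand against the reactant?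

What follows is electronic energy at B3LYP-D3(BJ)/def2-SVP in the gas phase wherever nothing else is named, with each barrier counted from the reactant at its lowest located minimum. For this step the calculation gives a 46.5 kcal/mol barrier in electronic energy above the reactant at its lowest located minimum at B3LYP-D3(BJ)/def2-SVP in the gas phase. One single point on the same structures brings a 48.9 kcal/mol barrier in electronic energy above the reactant at its lowest located minimum at B3LYP/6-31G(d)//B3LYP-D3(BJ)/def2-SVP in the gas phase. A second gives a 44.0 kcal/mol barrier in electronic energy above the reactant at its lowest located minimum at M06-2X/def2-TZVP//B3LYP-D3(BJ)/def2-SVP in the gas phase. The third brings a 48.3 kcal/mol barrier in electronic energy above the reactant at its lowest located minimum at ωB97X-D/6-311+G(d,p)//B3LYP-D3(BJ)/def2-SVP in the gas phase, and the fourth gives a 47.0 kcal/mol barrier in electronic energy above the reactant at its lowest located minimum at ωB97X-D/def2-TZVP//B3LYP-D3(BJ)/def2-SVP in the gas phase.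

Now the product against the reactant, with the levels in the same order. The calculation starts from a 6.2 kcal/mol reaction energy in electronic energy between the reactant and the product, each at its lowest located minimum at B3LYP-D3(BJ)/def2-SVP in the gas phase. The first single point gives an 8.9 kcal/mol reaction energy in electronic energy between the reactant and the product, each at its lowest located minimum at B3LYP/6-31G(d)//B3LYP-D3(BJ)/def2-SVP in the gas phase, and the second gives a 5.1 kcal/mol reaction energy in electronic energy between the reactant and the product, each at its lowest located minimum at M06-2X/def2-TZVP//B3LYP-D3(BJ)/def2-SVP in the gas phase. The third brings a 4.6 kcal/mol reaction energy in electronic energy between the reactant and the product, each at its lowest located minimum at ωB97X-D/6-311+G(d,p)//B3LYP-D3(BJ)/def2-SVP in the gas phase, and the fourth brings a 5.1 kcal/mol reaction energy in electronic energy between the reactant and the product, each at its lowest located minimum at ωB97X-D/def2-TZVP//B3LYP-D3(BJ)/def2-SVP in the gas phase.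

That leaves each barrier set against the one from the geometry's own level. Taking the single points in the same order, going from B3LYP-D3(BJ)/def2-SVP to B3LYP/6-31G(d)//B3LYP-D3(BJ)/def2-SVP, in electronic energy in the gas phase, raises the barrier, counted from the reactant at its lowest located minimum, by 2.4 kcal/mol. Next, going from B3LYP-D3(BJ)/def2-SVP to M06-2X/def2-TZVP//B3LYP-D3(BJ)/def2-SVP, in electronic energy in the gas phase, lowers the barrier, counted from the reactant at its lowest located minimum, by 2.5 kcal/mol. For the third single point, going from B3LYP-D3(BJ)/def2-SVP to ωB97X-D/6-311+G(d,p)//B3LYP-D3(BJ)/def2-SVP, in electronic energy in the gas phase, raises the barrier, counted from the reactant at its lowest located minimum, by 1.8 kcal/mol. Finally, going from B3LYP-D3(BJ)/def2-SVP to ωB97X-D/def2-TZVP//B3LYP-D3(BJ)/def2-SVP, in electronic energy in the gas phase, moves the barrier, counted from the reactant at its lowest located minimum, by 0.5 kcal/mol, which counts as about the same.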